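Which bonds have to be made and broken between the labelled atoms in `CO[C:9]1=[CH:10][CH:1]=[C:3](C)[CH2:2][S:8](=O)(=O)[CH2:4]1>>CO[C:9](/[CH:10]=[CH:1]\[C:3](C)=[CH2:2])=[CH2:4].O=[S:8]=O`, and what sits at those atoms?

As drawn, from left to right, this step is a cheletropic loss of sulfur dioxide from a 2,7-dihydrothiepine 1,1-dioxide to a hexa-1,3,5-triene whose middle double bond is cis along the chain.

Two bonds have to break, C2-S8 and C4-S8, and no bond forms between atoms that are apart in the reactant. The reactant is a seven-membered ring of six carbons and S8, and S8 carries two oxygens, each double-bonded to it. C2 and C4 are the methylene groups on either side of S8. C3, next to C2, bears a methyl group, and C9, next to C4, bears a methoxy group. C1 and C10 each carry one hydrogen. S8 leaves with its two oxygens as `O=S=O`, and the ring opens to the chain of `[CH2:2]=[C:3](C)/[CH:1]=[CH:10]\[C:9](=[CH2:4])OC`, which runs C2, C3, C1, C10, C9, C4, with C2 and C4 as its two methylene ends. C2-C3 and C9-C4 each rise to a double bond. C3-C1 drops to a single bond, C1-C10 rises to a double bond, and C10-C9 drops to a single bond.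

Every barrier here is an electronic energy at B3LYP-D3(BJ)/def2-SVP; nothing was optimised in a solvent model: the gas-phase geometries are kept, and the energy in such a model is computed on them as they are; barriers are heights above the reactant at its lowest located minimum. This step's barrier stands at 19.4 kcal/mol in the gas phase and at 19.5 kcal/mol in a conductor-like polarizable continuum model of toluene; the shift with the change of medium is +0.1 kcal/mol. Among the steps counted for the class, 137 in all, eight of ten shifts lie from +0.1 kcal/mol to +0.8 kcal/mol, around a median of +0.6 kcal/mol; this step, itself counted, lies at the lower edge of that span. Where a further step of this class comes in, to get the barrier in the conductor-like model of toluene, add 0.6 kcal/mol to the one in the gas phase; the margin on that is 0.5 kcal/mol, the span's greatest distance from the median; the margin speaks of the shift alone and leaves open whether the continuum model is right; at 0.5 kcal/mol the margin is over half of the median's 0.6 kcal/mol: the rule says which way the barrier shifts rather than how far. Taking this step as the case, 19.4 kcal/mol plus 0.6 kcal/mol is 20.0 kcal/mol; in the conductor-like model of toluene the calculation finds 19.5 kcal/mol; the two lie 0.5 kcal/mol apart, inside the margin; without the 0.6 kcal/mol of the rule the gap is 0.1 kcal/mol, the smaller of the two: here the 0.6 kcal/mol takes the estimate further off. With the geometries unchanged, a better level, ωB97M-V/def2-TZVP, gives this step a gas-phase barrier of 36.2 kcal/mol.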